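Take the step as drawn, `CC[C:1](C)=[N+:2]=[N-:5].CC(C)[C:7]#[C:9]C>>CC[C@@:1]1(C)[N:2]=[N:5][C:7](C(C)C)=[C:9]1C`, and ask what sits on the reacting atoms. C1, the diazo carbon, carries an ethyl group and a methyl group and is bonded to N2, with N5 at the end of the chain. On the alkyne, C7 carries an isopropyl group and C9 carries a methyl group. The new bonds C1-C9 and N5-C7 form in this step, and the drawn product holds a ring of five atoms. The step drawn here, read from left to right, is a 1,3-dipolar cycloaddition of a diazo compound to an alkyne.

What height should the climb have? The forecaster reasoned that the methyl and isopropyl groups on the alkyne would offer no polarization to help. It thought that the four alkyl groups around the two forming bonds would push the barrier upward. It argued that the reactivity of a diazo carbon bearing two alkyl groups should temper that push. And what should the step release? The forecaster reasoned that trading the diazo unit and the triple bond for new bonds should release much energy. The forecaster expected the quaternary carbon at C1 to shrink that gain.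

A height needs its terms fixed before it can be quoted: unless something else is named, barriers are counted from the separated molecules and given in electronic energy, in the gas phase, at ωB97M-V/def2-TZVP//B3LYP-D3(BJ)/def2-SVP. On those terms the calculation assigns the step a barrier that comes to 15.2 kcal/mol above the separated molecules, in electronic energy at ωB97M-V/def2-TZVP//B3LYP-D3(BJ)/def2-SVP in the gas phase. As for the height of the climb, the blind forecast of 18.0 kcal/mol for the barrier in electronic energy above the separated molecules at ωB97M-V/def2-TZVP//B3LYP-D3(BJ)/def2-SVP in the gas phase proved 2.8 kcal/mol too high.

What happens when the start of the count moves to the minimum at the reactant end? That start yields a barrier that comes to 18.9 kcal/mol above the complex of the two partners, in electronic energy at ωB97M-V/def2-TZVP//B3LYP-D3(BJ)/def2-SVP in the gas phase. And how far apart do the two starts lie? Counted from the complex of the two partners the barrier in electronic energy at B3LYP-D3(BJ)/def2-SVP in the gas phase is 5.4 kcal/mol higher than counted from the separated molecules. The depth of the complex is no sharp number here: in a double-zeta basis close partners borrow each other's basis functions, and that lowers both the complex and the transition state by a few kcal/mol against the separated molecules.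

Does the height depend on the method as well? With the saddle point and the minima on both sides kept as optimised at B3LYP-D3(BJ)/def2-SVP, the barrier in electronic energy above the separated molecules in the gas phase comes to 12.1 kcal/mol at B3LYP-D3(BJ)/def2-SVP, 14.1 kcal/mol at M06-2X/6-31G(d), 13.9 kcal/mol at PBE0-D3(BJ)/def2-TZVP, 15.2 kcal/mol at ωB97X-D/def2-SVP and 15.2 kcal/mol at ωB97M-V/def2-TZVP. What does each change amount to, one method at a time? From B3LYP-D3(BJ)/def2-SVP to M06-2X/6-31G(d)//B3LYP-D3(BJ)/def2-SVP the barrier, counted from the separated molecules, rises by 2.0 kcal/mol; both barriers are in electronic energy in the gas phase. In the same way, from B3LYP-D3(BJ)/def2-SVP to PBE0-D3(BJ)/def2-TZVP//B3LYP-D3(BJ)/def2-SVP the barrier, counted from the separated molecules, rises by 1.8 kcal/mol; both barriers are in electronic energy in the gas phase. Lastly, from B3LYP-D3(BJ)/def2-SVP to ωB97X-D/def2-SVP//B3LYP-D3(BJ)/def2-SVP the barrier, counted from the separated molecules, rises by 3.1 kcal/mol; both barriers are in electronic energy in the gas phase.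

Where does the step lead? The path ends with a -54.0 kcal/mol reaction energy between the minima at the two ends of the path, in electronic energy at ωB97M-V/def2-TZVP//B3LYP-D3(BJ)/def2-SVP in the gas phase. The geometry's own method yields a -48.8 kcal/mol reaction energy between the minima at the two ends of the path, in electronic energy at B3LYP-D3(BJ)/def2-SVP in the gas phase. The step also has a -61.0 kcal/mol reaction energy between the separate, relaxed molecules of the two sides, in electronic energy at ωB97M-V/def2-TZVP//B3LYP-D3(BJ)/def2-SVP in the gas phase. The blind forecast of -40.0 kcal/mol for the reaction energy in electronic energy between the separate, relaxed molecules of the two sides at ωB97M-V/def2-TZVP//B3LYP-D3(BJ)/def2-SVP in the gas phase proved 21.0 kcal/mol too high.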